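`FC(F)(F)O[C:6]1=[CH:1][C:10](=[O:9])[C:8](=[O:5])[O:7]1`

Start with what is drawn: a ring of five atoms. C6 carries the trifluoromethoxy group and a double bond to C1, which bears the one hydrogen. O7 links C6 to C8. C8 carries O5 as a carbonyl, and its neighbour C10 carries O9 the same way. Here is the step: `FC(F)(F)O[C:6]1=[CH:1][C:10](=[O:9])[C:8](=[O:5])[O:7]1>>FC(F)(F)O[C:6]([CH:1]=[C:10]=[O:9])=[O:7].[C-:8]#[O+:5]`. The step drawn here, read from left to right, is a loss of carbon monoxide from a furan-2,3-dione to an alpha-oxoketene.

What must change? C8 leaves with O5, so O7-C8 and C8-C10 break. O7-C6 rises to a double bond, C10-C1 rises to a double bond, and C1-C6 drops to a single bond.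

What would you expect from that bond count? The forecaster reasoned that two sigma bonds and one pi bond lost would roughly balance two new pi bonds plus the bond order gained by the departing carbon monoxide. It expected a small penalty for losing the cyclic conjugation of the enol ether with the dione. The forecaster concluded that the electronic reaction energy would be close to thermoneutral on the uphill side. And how high should the climb be? The forecaster assumed a barrier typical of cyclic diones of this kind.

One convention before the energies: unless something else is named, an energy here is an electronic energy at ωB97M-V/def2-TZVP on geometries from B3LYP-D3(BJ)/def2-SVP in the gas phase, and a barrier is counted from the reactant at its lowest located minimum. The calculation gives a barrier in electronic energy above the reactant at its lowest located minimum at ωB97M-V/def2-TZVP//B3LYP-D3(BJ)/def2-SVP in the gas phase that comes to 15.6 kcal/mol. As to the height of the climb, the blind forecast of 32.0 kcal/mol for the barrier in electronic energy above the reactant at its lowest located minimum at ωB97M-V/def2-TZVP//B3LYP-D3(BJ)/def2-SVP in the gas phase lies 16.4 kcal/mol over the calculated value.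

Now go through the kinds of energy. With zero-point energy you have a barrier in electronic energy with zero-point energy above the reactant at its lowest located minimum at ωB97M-V/def2-TZVP//B3LYP-D3(BJ)/def2-SVP in the gas phase that comes to 13.0 kcal/mol. Next comes a barrier in enthalpy above the reactant at its lowest located minimum at ωB97M-V/def2-TZVP//B3LYP-D3(BJ)/def2-SVP in the gas phase that comes to 13.6 kcal/mol. Free energy brings you to a barrier in free energy (harmonic, 1 atm) above the reactant at its lowest located minimum at ωB97M-V/def2-TZVP//B3LYP-D3(BJ)/def2-SVP in the gas phase that comes to 12.1 kcal/mol.

What is the treatment of low modes after Grimme? Each vibration's entropy is placed between that of a harmonic oscillator and that of a free rotor, the softer the vibration the closer to the rotor, while zero-point energy and enthalpy stay harmonic. With it you read a barrier in free energy (low modes after Grimme, 1 atm) above the reactant at its lowest located minimum at ωB97M-V/def2-TZVP//B3LYP-D3(BJ)/def2-SVP in the gas phase that comes to 12.2 kcal/mol.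

And the standard state? The harmonic treatment now offers a barrier in free energy (harmonic, 1 M) above the reactant at its lowest located minimum at ωB97M-V/def2-TZVP//B3LYP-D3(BJ)/def2-SVP in the gas phase that comes to 12.1 kcal/mol. The treatment after Grimme offers a barrier in free energy (low modes after Grimme, 1 M) above the reactant at its lowest located minimum at ωB97M-V/def2-TZVP//B3LYP-D3(BJ)/def2-SVP in the gas phase that comes to 12.2 kcal/mol.

From where do you count? Every barrier so far starts from the reactant at its lowest located minimum. The minimum at the reactant end of the path is a starting point of its own, with a barrier in electronic energy above the minimum at the reactant end of the path at ωB97M-V/def2-TZVP//B3LYP-D3(BJ)/def2-SVP in the gas phase that comes to 14.4 kcal/mol.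

Where does the step lead? The path ends with a reaction energy in electronic energy between the minima at the two ends of the path at ωB97M-V/def2-TZVP//B3LYP-D3(BJ)/def2-SVP in the gas phase that comes to -3.2 kcal/mol. You also find a reaction energy in electronic energy between the minima at the two ends of the path at B3LYP-D3(BJ)/def2-SVP in the gas phase that comes to 3.2 kcal/mol. The two sides show a reaction energy in electronic energy between the separate, relaxed molecules of the two sides at ωB97M-V/def2-TZVP//B3LYP-D3(BJ)/def2-SVP in the gas phase that comes to -0.4 kcal/mol. The blind forecast of 3.0 kcal/mol for the reaction energy in electronic energy between the separate, relaxed molecules of the two sides at ωB97M-V/def2-TZVP//B3LYP-D3(BJ)/def2-SVP in the gas phase lies 3.4 kcal/mol over the calculated value.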